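In `CC(C)(C)O/[C:3]([CH:6]=[CH2:7])=[CH:9]/[CH:5]=[C:2]=O>>CC(C)(C)O[C:3]1=[CH:6][CH2:7][C:2](=O)[CH:5]=[CH:9]1`, the tert-butoxy group sits on C3, next to the vinyl arm that ends in the methylene carbon C7, and the ketene carbon C2 stands at the other end of the chain with its oxygen. As drawn, from left to right, this step is a six-electron ring closure of a dienylketene to a cyclohexa-2,4-dienone. On the left, C3 is double-bonded to C9 and single-bonded to C6, and C6 is double-bonded to C7. C9 is joined to C5, each of these two carbons with one hydrogen, and C5 is double-bonded to C2, which is also double-bonded to its oxygen. The new bond is C2-C7, between the ketene carbon and the methylene end, and it closes a six-membered ring. C6-C7, C9-C3 and C2-C5 each drop to a single bond. C3-C6 and C5-C9 each rise to a double bond. In the new ring, C2 is a ketone carbon bonded to C5 and C7, and C7 is a saturated carbon bonded to C2 and C6. Barriers from the reactant at its lowest located minimum, in electronic energy, in the gas phase, on geometries optimised at B3LYP-D3(BJ)/def2-SVP. Between M06-2X/def2-TZVP and ωB97M-V/def2-TZVP this step's barrier moves by -0.9 kcal/mol: from 14.4 kcal/mol to 13.5 kcal/mol. Of its class 115 steps are computed alike: for them that move has a median of -0.7 kcal/mol, and eight of ten lie between -1.1 kcal/mol and -0.4 kcal/mol: this step lies inside that span. For a next step computed alike expect the barrier at ωB97M-V/def2-TZVP within 0.4 kcal/mol of its barrier at M06-2X/def2-TZVP plus the class's median: the sum lay that near in eight of ten or more of the steps counted. With nothing added this step's barriers at M06-2X/def2-TZVP and at ωB97M-V/def2-TZVP lie 0.9 kcal/mol apart; once the median is added the distance is 0.2 kcal/mol (the sum: 13.7 kcal/mol): within the allowance. This step is one of the 115 steps counted.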